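Which bonds must change in `[C@@H](C(=O)O)([C@@H](C)OC(C)(C)C)NC(=O)c1c(N(C[CH:5]=[CH2:2])C(=O)Nc2c(C)cc(cc2C)C)[c:7]c(cc1)-c1ccc(c(F)c1)F>>C(=O)([C@@H](NC(c1c2[c:7]([C@@H:5](CN2C(Nc2c(C)cc(C)cc2C)=O)[CH2:2])c(cc1)-c1ccc(F)c(c1)F)=O)[C@H](OC(C)(C)C)C)O`? C5-C7 forms, and no drawn bond breaks outright. C2-C5, drawn double in the reactant, becomes a single bond in the product. Those are the two bonds to watch, and nothing about them can be taken on trust.

What sits at these atoms? C7 is a carbon of the benzene ring and carries an open valence in the reactant. Its ring neighbours are the carbon bearing the difluorophenyl group and the carbon bearing nitrogen. That nitrogen holds the allyl group, in which C5 is the inner alkene carbon and C2 the terminal methylene. The same nitrogen also bears the urea carbonyl. In the product, C2 carries the open valence.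

The drawing shows an attack of an aryl radical on an allyl group that closes a five-membered ring.

Three things have to be known. How close do C5 and C7 come at the saddle point, and how much has C2-C5 stretched there? What is the barrier? Where does the step finish?

Take the geometry. The optimised transition state has a C5-C7 length of 2.33 Å in the transition state, beside a C2-C5 separation of 1.34 Å at the saddle point. What are these lengths to be set against? The reactant has a C2-C5 distance of 1.32 Å at the path's reactant end. The product has C5-C7 measuring 1.53 Å at the product end, beside C2-C5 measuring 1.49 Å at the path's end.

Now the energy. For the numbers that answer this, counting starts at the minimum at the start of the path, with gas-phase electronic energy. Both energies and geometries were computed with OrbMol v2 (a neural network potential). How high, then, is the transition state? The calculation shows a barrier of 3.6 kcal/mol. And where does the step finish? It finishes with a -33.5 kcal/mol reaction energy from one end of the path to the other. The barrier is that of a single starting conformer. The potential aims to copy ωB97M-V/def2-TZVPD.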